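`CO[C@H:8]1[CH2:1][C:4](c2ccccc2)=[N:6]1`

The case discussed is a four-membered ring that carries a methoxy group on one carbon and a phenyl group on another. The methoxy group sits on C8, a ring carbon that also bears one hydrogen and is bonded to the ring nitrogen N6 and to the methylene carbon C1. The phenyl group sits on C4, which shares the one double bond of the ring with N6 and is bonded to C1 as well. C1 stands between the two substituted carbons and bears two hydrogens and no other group. The reaction as drawn is `CO[C@H:8]1[CH2:1][C:4](c2ccccc2)=[N:6]1>>CO/[CH:8]=[N:6]\[C:4](c1ccccc1)=[CH2:1]`.

Read side by side, the two structures are isomers: every heavy atom of the reactant reappears in the product, and the methoxy and phenyl groups stay on C8 and C4. C1-C8 breaks in this step, and it is the one bond that is lost; no new bond forms between atoms that were unbonded. The product `[CH2:1]=[C:4](/[N:6]=[CH:8]\OC)c1ccccc1` is an open chain running C1, C4, N6, C8, with C1-C4 and N6-C8 as double bonds on either side of the single bond C4-N6. C8 is drawn as a stereocentre in the reactant, with four different neighbours: the methoxy oxygen, hydrogen, C1 and N6. In the product C8 has three neighbours and the stereocentre is gone; the N6-C8 double bond is drawn with a defined geometry instead, the methoxy group and C4 standing cis across it. How high is the barrier to this ring opening?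

No structure was relaxed in a solvent: each number there rests on single points at the gas-phase geometries and is set against the gas phase; energies are electronic, at B3LYP-D3(BJ)/def2-SVP, the barrier counted from the minimum at the reactant end of the path; 0.5 kcal/mol or less counts as about the same. The calculation finds a barrier of 33.1 kcal/mol in the gas phase for this ring opening. Acetonitrile raises the barrier by 1.0 kcal/mol in the conductor-like model and raises it by 1.9 kcal/mol in SMD. Toluene raises the barrier by 0.5 kcal/mol in the conductor-like model and raises it by 1.4 kcal/mol in SMD: the first counts as about the same as in the gas phase. Between the two solvents in the conductor-like model the barrier differs by 0.5 kcal/mol, which counts as about the same. The charges are IAO charges. The labelled atoms are C1, the methylene carbon; C4, the carbon with the phenyl group; N6, the ring nitrogen; and C8, the carbon with the methoxy group; at them C1-C8 breaks, C1-C4 and N6-C8 each rise to a double bond, and C4-N6 drops to a single bond. At the transition state the labelled atoms bear 0.21 e more charge, signs aside, than at the reactant end of the path. Take 100 steps computed alike whose labelled atoms bear over 0.10 e more charge, signs aside, at the transition state: acetonitrile in the conductor-like model lowers the barrier in 64 of them, leaves it about the same in 21 and raises it in 15; this step is among the 15 with the higher barrier; in SMD acetonitrile raises this step's barrier.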